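`Fc1ccccc1[C:7]#[N+:5][O-:6].C[C:9]#[C:2]C`

Two bonds have to be made, C7-C9 and O6-C2, and the reaction as drawn is `Fc1ccccc1[C:7]#[N+:5][O-:6].C[C:9]#[C:2]C>>C[c:9]1[c:7](-c2ccccc2F)[n:5][o:6][c:2]1C`. None of the drawn connections has to break: C7-N5, N5-O6 and C9-C2 all remain in the product ring. Each alkyne carbon, C9 and C2, carries a methyl group. C7 carries the fluorophenyl group and is bonded to N5, which is bonded to O6. N5 bears a formal positive charge and O6 a formal negative charge. Both new bonds link the chain C7, N5, O6 to the alkyne carbons, so a five-membered ring closes in the product, made of C9, C7, N5, O6 and C2.

As drawn, from left to right, this step is a 1,3-dipolar cycloaddition of a nitrile oxide to an alkyne.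

The saddle point and the minima on both sides were optimised at B3LYP-D3(BJ)/def2-SVP in the gas phase, and at that saddle point the reacting atoms form a ring of five atoms. Every other level in this account is a single point on those same geometries. How far does the barrier of this one saddle point differ from level to level? And what becomes of the reaction energy? Unless the sentence names something else, read every energy as electronic energy at B3LYP-D3(BJ)/def2-SVP in the gas phase and every barrier as measured from the separated molecules.

The single points take one functional and then the other, and the shifts come first. With the first functional, from B3LYP-D3(BJ)/def2-SVP to B3LYP/6-31G(d)//B3LYP-D3(BJ)/def2-SVP the barrier, counted from the separated molecules, rises by 5.3 kcal/mol; both barriers are in electronic energy in the gas phase. With the second functional on the same basis set, from B3LYP-D3(BJ)/def2-SVP to M06-2X/6-31G(d)//B3LYP-D3(BJ)/def2-SVP the barrier, counted from the separated molecules, rises by 3.4 kcal/mol; both barriers are in electronic energy in the gas phase. Then the basis set is exchanged under that second functional, and from B3LYP-D3(BJ)/def2-SVP to M06-2X/def2-TZVP//B3LYP-D3(BJ)/def2-SVP the barrier, counted from the separated molecules, rises by 7.6 kcal/mol; both barriers are in electronic energy in the gas phase.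

Now the barriers themselves, in the same order of levels. In the calculation, with the saddle point and the minima on both sides kept as optimised at B3LYP-D3(BJ)/def2-SVP, the barrier in electronic energy above the separated molecules in the gas phase comes to 12.7 kcal/mol at B3LYP-D3(BJ)/def2-SVP, 18.0 kcal/mol at B3LYP/6-31G(d), 16.1 kcal/mol at M06-2X/6-31G(d) and 20.3 kcal/mol at M06-2X/def2-TZVP.

The reaction energies come next, for the passage from the two reactants to the ring. The geometry's own level yields a -78.6 kcal/mol reaction energy between the separate, relaxed molecules of the two sides, in electronic energy at B3LYP-D3(BJ)/def2-SVP in the gas phase. The first single-point level yields a -75.2 kcal/mol reaction energy between the separate, relaxed molecules of the two sides, in electronic energy at B3LYP/6-31G(d)//B3LYP-D3(BJ)/def2-SVP in the gas phase. The second brings a -86.6 kcal/mol reaction energy between the separate, relaxed molecules of the two sides, in electronic energy at M06-2X/6-31G(d)//B3LYP-D3(BJ)/def2-SVP in the gas phase. The third brings a -77.7 kcal/mol reaction energy between the separate, relaxed molecules of the two sides, in electronic energy at M06-2X/def2-TZVP//B3LYP-D3(BJ)/def2-SVP in the gas phase.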